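Let us put the structures on the board and begin where the forecaster began. The forecaster thought at once of the methyl group, which it judged a poor group to shift. It reasoned that a methyl carbon has no lone pair and no pi system to steady it in a bridging position. The forecaster argued that the bond to be given up is a strong sigma bond to an acyl carbon. It thought that the carbonyl group would help somewhat by taking up electron density at the acyl carbon. To the forecaster, the bending of the linear allene and the tight four-centre array should cost a great deal, so the barrier should be very high. The forecaster judged that the energy released would not be enough to shift the transition state toward the reactants, and with making and breaking tightly coupled it expected a central one. For the partial bonds the forecaster pictured both stretched beyond normal bonding distance, and it expected the forming bond at the acyl carbon to be the somewhat longer of the two.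

Now we read the drawing ourselves. The reactants are the allene `C=[C:1]=[CH2:4]` and the ketone `C=C(C)[C:8](=O)[CH3:7]`, and the product is `C=C(C)[C:8](=O)[CH2:4][C:1](=C)[CH3:7]`. C4-C8 forms and C7-C1 forms, while C7-C8 breaks. In the allene C4-C1 is drawn double, and in the product it drops to a single bond. The reacting atoms C8, C7, C1 and C4 make up a ring of four atoms at the transition state.

The saddle point and the energies are the RGD1 data set's: electronic energies at B3LYP-D3/TZVP in the gas phase, each side as the set optimised it, each molecule on its own. The set assigned the saddle point to this reaction with a trained classifier and reports no path followed from it at a DFT level. Bond orders (Wiberg, IAO basis) and IAO charges are ours, at B3LYP-D3(BJ)/def2-SVP on the set's geometries.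

We take the geometry of the ring to begin with. At the acyl carbon, the optimised saddle point has a C4-C8 distance of 1.67 Å at the transition state. On this length, the forecast of 2.15 Å for C4-C8 came out 0.48 Å too long. Next we look at the bond that the methyl carbon gives up, and here we find a C7-C8 distance of 1.88 Å. The forecast of 2.05 Å for C7-C8 came out 0.17 Å too long. The remaining contact of the methyl carbon is the one to the central allene carbon: C7-C1 at the transition state, 2.32 Å, is longer than C7-C8, 1.88 Å.

How far has each bond come in terms of bond order? For the new bond at the carbonyl carbon, C4-C8 has made 74% of its change in bond order at the transition state. For the two bonds of the methyl carbon, C7-C8 has made 41% of its change in bond order, and C7-C1 has made 23% of its change in bond order. The allene bond inside the ring carries a bond order of 1.22 for C4-C1. Averaged over the ring, the three forming and breaking bonds have made 46% of their change in bond order on average. Where that places the saddle point: the blind forecast that the transition state would be central holds: this is a central transition state.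

We turn to the energies. For the balance between the two sides the calculation gives a reaction energy of -31.2 kcal/mol. The way back has a 107.1 kcal/mol reverse barrier above the product. In the forward direction we have a barrier of 75.9 kcal/mol above the separate reactants. As to that height, the blind forecast of 62.0 kcal/mol for the barrier came out 13.9 kcal/mol too low.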